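At the reactant end of the path stand two molecules. The first, `O=C(c1cccc([C:9]#[N+:7][S-:6])c1)C(F)(F)F`, carries a benzene ring with two substituents meta to each other: a trifluoroacetyl group and a chain of three atoms, C9, N7 and S6. C9 is attached to the ring and joined to N7 by a triple bond. N7 bears a formal positive charge, and S6, at the end of the chain, bears a formal negative charge. The second molecule, `[CH:1]#[C:8]Cl`, is an alkyne of two carbons: C8 bears the chlorine, C1 bears the hydrogen, and C8-C1 is drawn as a triple bond.

The whole step as drawn is `O=C(c1cccc([C:9]#[N+:7][S-:6])c1)C(F)(F)F.Cl[C:8]#[CH:1]>>O=C(c1cccc(-[c:9]2[n:7][s:6][cH:1][c:8]2Cl)c1)C(F)(F)F`.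

The step drawn here, read from left to right, is a 1,3-dipolar cycloaddition of a nitrile sulfide to an alkyne.

Read from the drawing, two bonds form, C9-C8 and S6-C1, and none is marked as breaking. The drawn product holds a five-membered ring. In it S6 is bonded to N7 and C1, and C8 is bonded to C9, C1 and the chlorine. C1 keeps its hydrogen, and C9 keeps its benzene ring. C9-N7 and C8-C1 both stand in the new ring, and neither is drawn as a triple bond there.

For the bonds, charges are IAO charges and bond orders are Wiberg bond orders in the IAO basis. For the energies, unless something else is named, an energy here is an electronic energy at B3LYP-D3(BJ)/def2-SVP in the gas phase, and a barrier is counted from the complex of the two partners.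

Where does the transition state lie? The transition state comes at 22% of the stretch of the path in which the bonds change. The atoms to look at there are C9 and C8, then S6 and C1: at 22% of the stretch of the path in which the bonds change the electronic energy at B3LYP-D3(BJ)/def2-SVP in the gas phase is 15.6 kcal/mol above the complex of the two partners, with C9-C8 at 2.38 Å (bond order 0.21), S6-C1 at 2.68 Å (0.25).

How high is the barrier? The climb comes out as a barrier of 15.6 kcal/mol in electronic energy above the complex of the two partners at B3LYP-D3(BJ)/def2-SVP in the gas phase. Beside it stands a barrier of 17.5 kcal/mol in electronic energy above the complex of the two partners at ωB97M-V/def2-TZVP//B3LYP-D3(BJ)/def2-SVP in the gas phase.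

How far have the two forming bonds come at the transition state? The two forming bonds have made 19% of their change in bond order at the transition state, on average: by that measure (under 40% early, over 60% late) it is early; where it lies on the way, in per cent of the stretch, is another measure.

Along the path the bonds change in one stage.

Where do C9-C8 and S6-C1 stand towards the close of the stretch? At 97% of the stretch of the path in which the bonds change the electronic energy at B3LYP-D3(BJ)/def2-SVP in the gas phase is 64.7 kcal/mol below the complex of the two partners, with C9-C8 at 1.48 Å (bond order 1.15), S6-C1 at 1.90 Å (1.10).

The point at 97% of that stretch is not the path's end: its energy stands 13.3 kcal/mol above the minimum at the product end of the path. The step as a whole carries a -78.0 kcal/mol reaction energy in electronic energy between the minima at the two ends of the path at B3LYP-D3(BJ)/def2-SVP in the gas phase. B3LYP-D3(BJ)/def2-SVP puts this step's reaction energy too high: on the same geometries ωB97M-V/def2-TZVP gives -86.9 kcal/mol.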